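`C[C:2][O:7]C.C[SiH:4](C)c1ccoc1`

The bonds at issue are C2-Si4 and C2-H4, which have to be made, and Si4-H4, which has to be broken, in the reaction `C[C:2][O:7]C.C[SiH:4](C)c1ccoc1>>C[C@@H:2]([O:7]C)[Si:4](C)(C)c1ccoc1`. The step drawn here, read from left to right, is an insertion of a singlet carbene into the Si-H bond of a hydrosilane. The left side holds two molecules. One is the carbene `C[C:2][O:7]C`, whose carbon C2 carries two bonds as drawn: one to a methyl group and one to O7, the oxygen of a methoxy group. The other is the hydrosilane `C[SiH:4](C)c1ccoc1`. Its silicon, Si4, bears two methyl groups, the hydrogen H4 and a furan ring, a five-membered ring of four carbons and one oxygen. That ring is attached to Si4 through a carbon separated from the ring oxygen by one further ring carbon. The right side holds a single molecule, `C[O:7][C@H:2](C)[Si:4](C)(C)c1ccoc1`, in which the carbene carbon and the silicon are joined and H4 passes from Si4 to C2. Si4 now carries four carbon substituents: the two methyl groups, the furan ring and C2. C2 now carries four different substituents: its methyl group, O7, Si4 and the former H4. The product is drawn as one of the two mirror-image forms at C2. Each reaction energy is taken between the separate, relaxed molecules of the two sides; the geometries come from B3LYP-D3(BJ)/def2-SVP and stay the same at both levels; the comparison is of electronic energies in the gas phase. This step's reaction energy is -77.0 kcal/mol at B3LYP-D3(BJ)/def2-SVP and -71.9 kcal/mol at B3LYP-D3(BJ)/def2-TZVP; that is a shift of +5.1 kcal/mol. For this class (39 counted steps), the median shift is +4.1 kcal/mol, with eight of ten between +3.0 kcal/mol and +4.9 kcal/mol; this step, one of those counted, lies over that span. On a further step of the class, the estimate of the reaction energy at B3LYP-D3(BJ)/def2-TZVP is the value at B3LYP-D3(BJ)/def2-SVP plus 4.1 kcal/mol, with a margin of 1.1 kcal/mol (how far the span above reaches from its median); what the margin covers is the shift's spread among the counted steps, not the error of either level. Worked on this step, -77.0 kcal/mol plus 4.1 kcal/mol makes -72.9 kcal/mol, where B3LYP-D3(BJ)/def2-TZVP gives -71.9 kcal/mol, a gap of 1.0 kcal/mol, inside the margin; since the margin is the span's longer side, a step beyond the end nearer the median can still lie inside it.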